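The ring of atoms in which the bonds change is to be read from the step as drawn, `Fc1ccc([N:4]=[N+:2]=[N-:9])cc1.CC(=O)O[CH:5]=[CH2:7]>>CC(=O)O[C@@H:5]1[N:4](c2ccc(F)cc2)[N:2]=[N:9][CH2:7]1`. At the saddle point it is a ring of five atoms: N4, N2, N9, C7 and C5.

The step drawn here, read from left to right, is a 1,3-dipolar cycloaddition of an azide to an alkene.

Which atoms meet? In the azide, N4 carries the fluorophenyl ring, N9 is the open end of the chain and N2 stands between them. As drawn, N2 bears the positive formal charge and N9 the negative one. In the alkene, C5 carries the acetoxy group through its oxygen, and C7 is the methylene end. Two bonds form, N4-C5 and N9-C7. The nitrogen with the fluorophenyl ring therefore ends up on the carbon with the acetoxy group, and the open end of the azide on the methylene end. C5-C7 drops to a single bond, and N4-N2 drops to a single bond.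

Where do the structures come from? The saddle point and the minima on both sides were optimised at B3LYP-D3(BJ)/def2-SVP. Each other level here is a single point on those structures.

How high is the barrier at the level of the geometry? Unless something else is named, barriers are counted from the separated molecules and given in electronic energy, in the gas phase, at B3LYP-D3(BJ)/def2-SVP. In the calculation, the step has a barrier of 10.5 kcal/mol above the separated molecules, in electronic energy at B3LYP-D3(BJ)/def2-SVP in the gas phase.

What do the two single points give for the barrier? One of them yields a barrier of 20.4 kcal/mol above the separated molecules, in electronic energy at B3LYP/def2-SVP//B3LYP-D3(BJ)/def2-SVP in the gas phase. The other yields a barrier of 13.5 kcal/mol above the separated molecules, in electronic energy at M06-2X/6-31G(d)//B3LYP-D3(BJ)/def2-SVP in the gas phase.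

What lies between the two ends of the step? Beginning with the level of the geometry, the calculation finds a reaction energy of -31.2 kcal/mol between the separate, relaxed molecules of the two sides, in electronic energy at B3LYP-D3(BJ)/def2-SVP in the gas phase. One single point yields a reaction energy of -23.9 kcal/mol between the separate, relaxed molecules of the two sides, in electronic energy at B3LYP/def2-SVP//B3LYP-D3(BJ)/def2-SVP in the gas phase. The other yields a reaction energy of -38.2 kcal/mol between the separate, relaxed molecules of the two sides, in electronic energy at M06-2X/6-31G(d)//B3LYP-D3(BJ)/def2-SVP in the gas phase.

How far does each single-point barrier stand from the barrier at the level of the geometry? For the first of the two, set against B3LYP-D3(BJ)/def2-SVP, B3LYP/def2-SVP//B3LYP-D3(BJ)/def2-SVP raises the barrier, counted from the separated molecules, by 9.9 kcal/mol; both barriers are in electronic energy in the gas phase. For the second, set against B3LYP-D3(BJ)/def2-SVP, M06-2X/6-31G(d)//B3LYP-D3(BJ)/def2-SVP raises the barrier, counted from the separated molecules, by 3.0 kcal/mol; both barriers are in electronic energy in the gas phase.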